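`Cl/[CH:4]=[CH:5]/[CH:1]=[CH2:7].CN(C)C(=O)C[CH:8]=[O:6]`

Let us put up the two bonds that have to be made, C7-C8 and C4-O6, and draw the whole change as `Cl/[CH:4]=[CH:5]/[CH:1]=[CH2:7].CN(C)C(=O)C[CH:8]=[O:6]>>CN(C)C(=O)C[C@H:8]1[CH2:7][CH:1]=[CH:5][C@@H:4](Cl)[O:6]1`. C8-O6 drops to a single bond. C7-C1 drops to a single bond, C5-C4 drops to a single bond, and C1-C5 rises to a double bond. The product ring holds six atoms: O6, C4, C5, C1, C7 and C8.

We start with the diene `Cl/[CH:4]=[CH:5]/[CH:1]=[CH2:7]`, which is the same in both reactions. C4 bears the chlorine, and C7 is a methylene end. On the other side of the board we have two aldehydes, `CN(C)C(=O)C[CH:8]=[O:6]` for the dimethylcarbamoyl member and `[O:6]=[CH:8]CF` for the fluoro member, each with its carbonyl carbon as C8 and its oxygen as O6. The varied group stands on the carbon joined to C8. That carbon lies outside the new ring, and C8 is an atom that takes on a new bond, so the change sits next to the reacting atoms.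

What does this one swap do to the barrier? And what do the new bonds look like at each transition state? We need a common footing for the energies: energies are given in electronic energy at ωB97M-V/def2-TZVP//B3LYP-D3(BJ)/def2-SVP in the gas phase and a barrier is counted from the separated molecules, unless something else is named. In the calculation, from the dimethylcarbamoyl member to the fluoro member the barrier in electronic energy above the separated molecules at ωB97M-V/def2-TZVP//B3LYP-D3(BJ)/def2-SVP in the gas phase goes down by 2.3 kcal/mol, from 23.5 kcal/mol to 21.2 kcal/mol.

Now we turn to the transition states. The group stands beside C8. The bond to ask about next is C7-C8, and then C4-O6. How long is each one, and what charge sits on the four atoms that carry them? For the bonds and charges we take this convention: bond orders are Wiberg bond orders in the IAO basis and charges are IAO charges, at B3LYP-D3(BJ)/def2-SVP. Setting the two members side by side, the two members are about the same in the C7-C8 distance, the C4-O6 distance, the charge on C7, the charge on C4, the charge on C8 and the charge on O6, all at the transition state.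

Within each member, which of the two new bonds has come further? Here the calculation finds that at the transition state of the dimethylcarbamoyl member, C4-O6 is less advanced than C7-C8, and at the transition state of the fluoro member, C7-C8 is further along than C4-O6. Where on the path do these saddle points stand? In both optimised pictures, the transition state is early in both members.

Where does the step end? Looking at the products, the reaction energy in electronic energy between the separate, relaxed molecules of the two sides at ωB97M-V/def2-TZVP//B3LYP-D3(BJ)/def2-SVP in the gas phase for the dimethylcarbamoyl member, -32.8 kcal/mol, and that for the fluoro member, -33.0 kcal/mol, are about the same. We close on the barriers once more: in the calculation, the barrier in electronic energy above the separated molecules at B3LYP-D3(BJ)/def2-SVP in the gas phase for the fluoro member, 15.7 kcal/mol, is lower than that for the dimethylcarbamoyl member, 18.1 kcal/mol.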